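Read off `[H]/N=[C:4](/[C:3](C)=[N:5]/C)[N:7](N)N>>C[N:5]([C:3](C)=[C:4]=N)[N:7](N)N`, the reactant has an unsubstituted imino group and the nitrogen N7 on the carbon C4, and N7 in turn bears two amino groups; next to C4 stands C3, with a methyl group and a double bond to N5, and N5 carries a second methyl group. A nitrogen-nitrogen bond forms, a carbon-nitrogen bond breaks, a carbon-carbon single bond becomes a double bond and a carbon-nitrogen double bond becomes a single bond: this step and the other members of its class, steps that start from one molecule, taken from a public data set and computed anew, share this pattern of bonds. The sorting looks at the changing bonds and at which of them share an atom, at nothing beyond in the molecule; the members hold up to 9 non-hydrogen atoms.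

The reactant `[H]/N=[C:4](/[C:3](C)=[N:5]/C)[N:7](N)N` is a neutral open-chain molecule with two adjacent imine units: C3 and C4 are joined by a bond drawn single, and each of these carbons has a double bond to a nitrogen, C3 to N5 and C4 to the imino nitrogen. N7 has C4 as its only carbon neighbour. The product `C[C:3](=[C:4]=N)[N:5](C)[N:7](N)N` is an isomer of the reactant, again drawn without formal charges. N7-N5 forms in this step, and N7-C4 breaks in the same step. C3-N5 drops to a single bond, and C4-C3 rises to a double bond. N7, C4, C3 and N5 are the reacting atoms, and at the saddle point they form a ring of four atoms. New in the product is a ketenimine unit, in which C4 bears two double bonds, one to C3 and one to the imino nitrogen. N5 now bears three single bonds, to its methyl group, to C3 and to N7, and all three neighbours of N7 are nitrogens.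

The two barriers told here count from the minimum at the reactant end of the path; in this class one molecule passes through the saddle point; all at B3LYP-D3(BJ)/def2-SVP, geometries and harmonic frequencies too, as an ideal gas at 298.15 K and 1 atm. A Gibbs free energy of activation adds to the electronic barrier the changes in zero-point energy, thermal enthalpy and, times minus the temperature, entropy. This step's barrier is 72.9 kcal/mol in electronic energy and 71.0 kcal/mol in free energy: a correction of -1.9 kcal/mol. Four in five of 56 counted steps of the class show a correction from -2.5 kcal/mol to -0.6 kcal/mol, median -1.5 kcal/mol; this step's correction lies inside that range. A margin of 1.0 kcal/mol around the electronic barrier less 1.5 kcal/mol took in at least four in five of these steps: keep it for a further step. Here: 72.9 kcal/mol less 1.5 kcal/mol leaves 71.4 kcal/mol, against 71.0 kcal/mol computed: 0.4 kcal/mol apart, inside the margin.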